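Notes to self on the ring closure `C/[CH:9]=[C:1](N)/[CH:6]=[C:3](/N)O>>C[CH:9]1[C:3](N)(O)[CH:6]=[C:1]1N`. Start with what sits where in `C/[CH:9]=[C:1](N)/[CH:6]=[C:3](/N)O`. C9 carries a methyl group and one hydrogen. C1 carries an amino group. C6 carries only a hydrogen. C3 carries an amino group and a hydroxyl group. The chain runs C9, C1, C6, C3, drawn with double bonds C1-C9 and C3-C6 and a single bond C1-C6 between them.

In the product `C[CH:9]1[C:3](N)(O)[CH:6]=[C:1]1N` the two chain ends are joined. C3-C9 forms as the one new bond. C3-C6 drops to a single bond, C1-C9 drops to a single bond, and C1-C6 rises to a double bond. At the saddle point the reacting atoms C9, C1, C6 and C3 make up a ring of four atoms. After the step, C3 holds four single bonds, two of them to the amino and hydroxyl groups, and C9 holds the methyl group next to it.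

The saddle point and the minima on both sides were optimised at B3LYP-D3(BJ)/def2-SVP; every other level is a single point on those geometries. Convention for what comes next: unless something else is named, an energy here is an electronic energy at B3LYP-D3(BJ)/def2-SVP in the gas phase, and a barrier is counted from the minimum at the reactant end of the path.

How high is the climb at the geometry's own level, and where does the product end lie? The calculation gives a barrier in electronic energy above the minimum at the reactant end of the path at B3LYP-D3(BJ)/def2-SVP in the gas phase that comes to 41.3 kcal/mol. For the product end it gives a reaction energy in electronic energy between the minima at the two ends of the path at B3LYP-D3(BJ)/def2-SVP in the gas phase that comes to 18.8 kcal/mol.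

What does the dispersion term do to the barrier? Leaving it out, the calculation gives a barrier in electronic energy above the minimum at the reactant end of the path at B3LYP/def2-SVP//B3LYP-D3(BJ)/def2-SVP in the gas phase that comes to 41.9 kcal/mol. Put as a shift, at B3LYP-D3(BJ)/def2-SVP, in electronic energy, the D3(BJ) dispersion term moves the barrier, counted from the minimum at the reactant end of the path, by 0.6 kcal/mol, which counts as about the same. The reaction energy there is a reaction energy in electronic energy between the minima at the two ends of the path at B3LYP/def2-SVP//B3LYP-D3(BJ)/def2-SVP in the gas phase that comes to 19.3 kcal/mol.

How much does the number move at the next level? The calculation gives a barrier in electronic energy above the minimum at the reactant end of the path at M06-2X/def2-TZVP//B3LYP-D3(BJ)/def2-SVP in the gas phase that comes to 42.7 kcal/mol. Against the geometry's own level, going from B3LYP-D3(BJ)/def2-SVP to M06-2X/def2-TZVP//B3LYP-D3(BJ)/def2-SVP, in electronic energy in the gas phase, raises the barrier, counted from the minimum at the reactant end of the path, by 1.4 kcal/mol. Alongside it stands a reaction energy in electronic energy between the minima at the two ends of the path at M06-2X/def2-TZVP//B3LYP-D3(BJ)/def2-SVP in the gas phase that comes to 15.2 kcal/mol.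

And at the remaining level? The calculation gives a barrier in electronic energy above the minimum at the reactant end of the path at ωB97M-V/def2-TZVP//B3LYP-D3(BJ)/def2-SVP in the gas phase that comes to 41.5 kcal/mol. The product end comes out with a reaction energy in electronic energy between the minima at the two ends of the path at ωB97M-V/def2-TZVP//B3LYP-D3(BJ)/def2-SVP in the gas phase that comes to 13.4 kcal/mol. As for the shift, going from B3LYP-D3(BJ)/def2-SVP to ωB97M-V/def2-TZVP//B3LYP-D3(BJ)/def2-SVP, in electronic energy in the gas phase, moves the barrier, counted from the minimum at the reactant end of the path, by 0.2 kcal/mol, which counts as about the same.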